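On seeing `c1(cn2c(cnc2c(c1)Sc1[cH:7][cH:9][c:2](cc1)O)CSCCc1ccccc1)C.[CH3:5]>>[C:2]1(O)[C@@H:9]([CH:7]C(=CC=1)Sc1cc(C)cn2c(CSCCc3ccccc3)cnc21)[CH3:5]`, the forecaster thought of the price of attack at C9: the new bond would cost the phenol ring its aromatic character. It reasoned that the result would be a ring radical with its spin shared over C2, C7 and the ring carbon para to C9.

As drawn, C9 is bonded to C2 and C7 in the substrate, and C2 carries the hydroxyl group. In the product C9 also carries the methyl carbon C5. The change drawn is an addition of a small carbon radical to a carbon of a six-membered aromatic ring.

The forecaster reasoned that the hydroxyl group would stand on a spin-bearing position. Its oxygen lone pair should give modest stabilisation to the developing radical. The forecaster judged the methyl radical to be nearly neutral in polarity; it reasoned that the ring would gain little from polar effects. The sulfur substituent was thought to sit on a nodal position of the adduct radical, with only a small inductive effect expected from it. The forecaster judged the imidazopyridine unit and the thioether chain too remote to matter much.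

The electronic barrier should then resemble that for addition to an unactivated benzene ring, or lie slightly below it. The forecaster reasoned that two species becoming one would add an entropy penalty to the free energy. A rise in zero-point energy should come on top of that penalty.

The forecaster expected the step to release energy in electronic terms. Loss of the ring's aromatic character should keep it from being strongly exothermic. The transition state should therefore be early to middling, with a long forming bond. The attacked carbon should only be beginning to pyramidalise.

For what follows, gas-phase free energy (298 K, 1 atm, low modes after Grimme) is meant, measured from the separated molecules. The origin of both geometries and energies is OrbMol v2 (a neural network potential).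

For the addition at C9 the calculation arrives at a barrier that comes to 18.8 kcal/mol. The blind guess of 18.0 kcal/mol for the barrier turned out 0.8 kcal/mol too low. For the step as a whole there is a reaction energy that comes to -4.7 kcal/mol between the separated, relaxed molecules of both sides. The path started from a single initial conformer.

The geometry can be read from the ring around C9, which shows a C7-C9 length of 1.38 Å at the start of the path and C9-C2 measuring 1.39 Å at the path's start. The same two bonds show C7-C9 at 1.41 Å in the transition state and C9-C2 measuring 1.41 Å in the transition structure. The adduct has C7-C9 at 1.50 Å at the end of the path and C9-C2 measuring 1.49 Å at the product end of the path.

The remaining question concerns the new bond to the methyl carbon. The optimised structures have a C9-C5 separation of 1.54 Å at the path's end and C9-C5 measuring 2.19 Å in the transition structure. The guess of 2.29 Å for C9-C5 lay 0.10 Å too long. The potential imitates ωB97M-V with def2-TZVPD. The energy of the separated reactants was raised by four tenths of a kcal/mol, to match DFT on related steps.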